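An ethyl ester group sits on one alkyne carbon, and the other alkyne carbon carries a methylene that leads to an ether oxygen with a vinyl group on it: `CCOC(=O)[C:3]#[C:9][CH2:1][O:6][CH:4]=[CH2:8]>>CCOC(=O)[C:3]([CH2:8][CH:4]=[O:6])=[C:9]=[CH2:1]`. As drawn, from left to right, this step is a propargyl Claisen-type [3,3]-sigmatropic rearrangement to an allene.

Walk along the reactant from the ester end. C3 is the alkyne carbon that bears the ester group, and it has no hydrogen. C9 is its partner in the triple bond; it has no hydrogen either, and its other neighbour is C1. C1 is a methylene, with two hydrogens, bonded to C9 and to the oxygen O6. O6 links C1 to C4. C4 is the vinyl carbon bonded to oxygen, and it has one hydrogen. C8 is the terminal vinyl carbon, a methylene end with two hydrogens. Hydrogens aside, the ester group on C3 is the one substituent on the reacting atoms, and the ethyl ester itself stays intact from reactant to product.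

One bond forms and one breaks. C8-C3 forms, which joins the terminal vinyl carbon to the carbon that bears the ester group. O6-C1 breaks, which cuts the methylene loose from the oxygen. The other four bonds change order. C4-O6 rises to a double bond, and C4 and O6 become an aldehyde group. C8-C4 drops to a single bond. C1-C9 rises to a double bond. C9-C3 is a triple bond in the reactant and a double bond in the product.

Now read the product. C3 carries the ester group and C8, and it has a double bond to C9. C8 is now a methylene that stands between C3 and the aldehyde carbon C4. C9 is the central carbon of the allene, with double bonds to C3 and C1, and C1 is the methylene end of that allene. Reactant and product are isomers, one molecule on each side. At the saddle point the reacting atoms C3, C9, C1, O6, C4 and C8 form a ring of six atoms.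

Counted from the minimum at the reactant end of the path, the energies are electronic, at B3LYP-D3(BJ)/def2-SVP in the gas phase; how far a bond has come is measured by the share made of its change in Wiberg bond order from end to end of the path. This step's barrier is 26.8 kcal/mol and its reaction energy -25.2 kcal/mol. The saddle point has C8-C3 at 2.05 Å (bond order 0.42) and O6-C1 at 1.63 Å (bond order 0.67). The 120 steps of its class, computed alike, have a median of 38% for how far the two forming and breaking bonds have come at the saddle point, and eight of ten lie between 32% and 41%; here it is 36% on the mean: this step lies inside that span. Up to a reaction energy of -24.9 kcal/mol, their median, these steps make up the more downhill half, with saddle points at a median of 37%; the other half at 40%: in this class the bonds have come less far at the saddle points of the more downhill steps; this step is of the more downhill half. Beside two other classes computed alike, from the most downhill on, each with its median reaction energy and the median of how far the bonds have come at its saddle points: 166 steps of the kind an intramolecular Diels-Alder reaction: -36.3 kcal/mol, 35%; this step's own class, 120 steps: -24.9 kcal/mol, 38%; 128 steps of the kind a loss of dihydrogen from a five-membered ring (a 1,4-elimination across the ring): +10.1 kcal/mol, 47%. Eight of ten or more of the steps of this step's class keep within 6 points of its median; allow for as much on a next step of the class; less far the more downhill that next step is.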